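In `C[S@:6](=O)[O:5][CH2:7][C:2](c1cccc(C#N)c1)=[CH2:8]>>C[S@@:6](=O)([CH2:8][C:2](c1cccc(C#N)c1)=[CH2:7])=[O:5]`, sulfur S6 carries a methyl group and an unlabelled oxo oxygen besides O5, and the alkene carbon C2 carries a phenyl group with a cyano group in the meta position. As drawn, from left to right, this step is a [2,3] rearrangement of an allyl sulfinate to an allyl sulfone. The reactant, the allyl sulfinate `[CH2:8]=[C:2]([CH2:7][O:5][S@:6](C)=O)c1cccc(C#N)c1`, has O5 bridging S6 and the methylene carbon C7; C7 is bonded to C2, and C2 is doubly bonded to C8, a terminal methylene carbon bearing two hydrogens. Of the two oxygens, O5 alone is bonded to carbon. The new bond C8-S6 forms between sulfur and the alkene terminus, and C7-O5 breaks in the same step. C8-C2 drops to a single bond, C2-C7 rises to a double bond, and O5-S6 rises to a double bond. The product, the allyl sulfone `[CH2:7]=[C:2]([CH2:8][S:6](C)(=O)=[O:5])c1cccc(C#N)c1`, has four atoms on S6: the methyl carbon, C8 and two oxo oxygens, O5 among them. In it C7 is the terminal methylene carbon of the alkene, and C8 is the methylene carbon between C2 and S6. At the saddle point the reacting atoms form a ring of five atoms: S6, O5, C7, C2 and C8. As its zero a barrier has the reactant at its lowest located minimum; the barriers told here are electronic energies, all at B3LYP-D3(BJ)/def2-SVP; no structure was relaxed in a solvent model: each such model acts on the gas-phase geometries as they are. This step has a barrier of 31.9 kcal/mol in a conductor-like polarizable continuum model of acetonitrile and one of 32.2 kcal/mol in the SMD (solvation model based on density) continuum model of acetonitrile; that makes a shift of +0.3 kcal/mol. Among the steps counted for the class, 96 in all, the shift of the barrier has +0.5 kcal/mol as its median and +0.3 kcal/mol to +0.9 kcal/mol as the span of eight in ten; this step is one of the counted; it lies at the lower edge of that span. When a further step of the class is taken up, the barrier in the SMD model of acetonitrile is estimated as the one in the conductor-like model of acetonitrile plus 0.5 kcal/mol; that estimate has a margin of 0.4 kcal/mol, the span's greatest distance from the median; the margin tells how well the one model's barrier can stand in for the other's, nothing on either model's accuracy; at 0.4 kcal/mol the margin is over half of the median's 0.5 kcal/mol: the rule says which way the barrier shifts rather than how far. This step's barrier by the rule is 31.9 kcal/mol plus 0.5 kcal/mol, which is 32.4 kcal/mol; computed in the SMD model of acetonitrile, the barrier is 32.2 kcal/mol; the gap, 0.2 kcal/mol, lies inside the margin; with nothing added the gap would be 0.3 kcal/mol.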